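`COC(=O)[CH:3]=[N+:1]=[N-:6].CC[C:7](C)=[S:9]`

The ring of reacting atoms at the saddle point has five members: C3, N1, N6, C7 and S9. Reaction as drawn: `COC(=O)[CH:3]=[N+:1]=[N-:6].CC[C:7](C)=[S:9]>>CC[C@:7]1(C)[N:6]=[N:1][C@@H:3](C(=O)OC)[S:9]1`. As drawn, from left to right, this step is a 1,3-dipolar cycloaddition of a diazo compound to a thiocarbonyl group.

Note to self on the partners. The diazo compound is `COC(=O)[CH:3]=[N+:1]=[N-:6]`: C3 carries one hydrogen and the methyl ester group and is doubly bonded to N1, which has the formal plus charge; N6 is the terminal nitrogen, with the formal minus charge. The thiocarbonyl partner is `CC[C:7](C)=[S:9]`: C7 carries a methyl and an ethyl group and is doubly bonded to S9. Two bonds form in this step. C3-S9 links the diazo carbon to the sulfur, and N6-C7 links the terminal nitrogen to the thiocarbonyl carbon. C3-N1 drops to a single bond. S9-C7 drops to a single bond. The product is `CC[C@:7]1(C)[N:6]=[N:1][C@@H:3](C(=O)OC)[S:9]1`: new in it is the closed ring, with S9 between C3 and C7, and the formal charges are gone. C3 now bears S9, N1, the hydrogen and the ester group; C7 bears S9, N6, the methyl and the ethyl group, and both are stereocentres.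

The two barriers are taken from the separated molecules; one level serves throughout, B3LYP-D3(BJ)/def2-SVP, for geometries and harmonic frequencies too; free energies are for ideal gases at 1 atm each, 298.15 K; in this class two molecules meet at the saddle point. To the electronic barrier are added the changes in zero-point energy and thermal enthalpy and the entropy term, which is minus the temperature times the change in entropy. For this step the calculation gives 5.3 kcal/mol in electronic energy and 19.7 kcal/mol in free energy: its correction is +14.4 kcal/mol. By itself the entropy term is +13.7 kcal/mol: two molecules that moved freely are one unit at the saddle point, and that motion is now vibration. 44 steps of the class are counted: their median correction is +14.4 kcal/mol, and four of five run from +13.7 kcal/mol to +14.9 kcal/mol; this step's correction lies inside that range. For a further step of the class: its electronic barrier plus 14.4 kcal/mol, margin 0.7 kcal/mol: enough in at least four of five counted steps. For this step the sum is 19.7 kcal/mol, the computed barrier 19.7 kcal/mol: a gap of 0.0 kcal/mol, inside the margin.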